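The bonds to watch in `n1c2-c(cc(-c3[c:7]c(OC[CH:2]=[CH2:3])ncc3)c([nH]2)C)nc1O>>[C@@H:2]1([CH2:3])COc2nccc(-c3c([nH]c4-c(c3)nc(n4)O)C)[c:7]12` are C2-C7, which has to form, and C3-C2, the double bond of the allyl group, which drops to a single bond. No bond is drawn as breaking. In the reactant, C7 carries the unpaired electron; it belongs to the six-membered ring with the nitrogen atom, between the carbon that bears the allyloxy group and the carbon that bears the fused bicyclic substituent. C2 is the inner alkene carbon, joined to the methylene group on the oxygen, and C3 is the terminal alkene carbon. As drawn, the step is an attack of an aryl radical on an allyl group that closes a five-membered ring. In the product, C2 is bonded to C7, C3 and that methylene group, and C3 is a methylene end with the unpaired electron. The new ring contains C7, C2, the methylene group, the oxygen and the ring carbon that bore the allyloxy group.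

How close do C2 and C7 come at the saddle point, and how far has C3-C2 stretched there? The computation shows C2-C7 of length 2.34 Å in the transition structure and a C3-C2 distance of 1.34 Å at the saddle point. For comparison, the allyl group has C3-C2 at 1.32 Å at the reactant end. The ring-closed structure carries C2-C7 of length 1.51 Å at the product end of the path beside C3-C2 measuring 1.48 Å in the path's last minimum.

How high is the climb, and where does the step finish? For the energies, gas-phase free energy (298 K and 1 atm, Grimme's treatment of low modes) is meant, counted from the reactant-side minimum. The source of the coordinates and energies is a neural network potential, OrbMol v2. The computation gives a barrier of 3.0 kcal/mol. The step comes out with a reaction energy of -33.8 kcal/mol, between the minima at either end. The path started from one starting conformer. The potential imitates ωB97M-V/def2-TZVPD.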